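The bonds to look at in `COC(OC)[CH2:5][CH2:6][S@:7](C)=[O:8]>>COC(OC)[CH:5]=[CH2:6].C[S:7][OH:8]` are these: H5-O8 forms, H5-C5 breaks and C6-S7 breaks. As drawn, from left to right, this step is a sulfoxide syn elimination.

The left side is one open-chain molecule, `COC([CH2:5][CH2:6][S@:7](C)=[O:8])OC`. It is a methyl sulfoxide whose sulfur, S7, is drawn as a stereocentre, and a two-carbon link of C6 and C5 joins that sulfur to a carbon bearing two methoxy groups. Both C5 and C6 are methylene carbons here, C6 being the one on sulfur, and O8 is the sulfoxide oxygen. The right side is two separate molecules. One is `[CH2:6]=[CH:5]C(OC)OC`, a terminal alkene whose inner alkene carbon, C5, bears the dimethoxy carbon, while C6 is the methylene end. The other is `C[S:7][OH:8]`, a sulfenic acid, in which O8 is now a hydroxyl oxygen. H5-C5 breaks, which leaves C5 with one hydrogen. H5-O8 is the new bond, and O8 has no hydrogen on the left side. C6-S7 breaks, and this is the cut that parts the sulfur fragment from the carbon chain. C5-C6 rises to a double bond. The sulfur-oxygen bond is drawn double on the left and single on the right, and the sulfur of the right side is drawn with no stereocentre.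

Throughout this class one molecule becomes two; a single level serves throughout, B3LYP-D3(BJ)/def2-SVP in the gas phase, for geometries and harmonic frequencies too; the two reaction energies told here are taken between the separate, relaxed molecules of the two sides, as the product side's energy less the reactant side's; each species counts as an ideal gas at 1 atm, 298.15 K. The electronic reaction energy of this step, 14.9 kcal/mol, becomes -1.1 kcal/mol in free energy: the correction amounts to -16.0 kcal/mol. The entropy term alone comes to -13.7 kcal/mol: two molecules move and turn freely where one did, and what was vibration is now free motion; zero-point energy and thermal enthalpy make up the other -2.3 kcal/mol of the correction. Leaving the class aside and counting all 8,144 computed steps in which one molecule becomes two, none larger than 24 non-hydrogen atoms, the middle one of the corrections is -15.1 kcal/mol; four in five stay between -17.1 kcal/mol and -13.3 kcal/mol; where no class is known, take 15.1 kcal/mol off the electronic reaction energy and keep a margin of 2.0 kcal/mol. The margin is too narrow for some kinds of splitting, though, which take off about 18 kcal/mol. Among 93 counted steps of this class the median correction is -15.5 kcal/mol; -17.1 kcal/mol to -14.4 kcal/mol holds four in five; this step's own correction lies inside that range. The reaction energy in free energy of a further step of this class is estimated by its electronic reaction energy less 15.5 kcal/mol, the margin being 1.6 kcal/mol, as far as that range reaches from the median; it is the correction's spread that the margin measures: how accurate the reaction energy is at this level is another matter. The coarser rule, worked on this step, gives -0.2 kcal/mol where the calculation has -1.1 kcal/mol: 0.9 kcal/mol apart, inside the coarser rule's margin of 2.0 kcal/mol. With the class's median instead, 14.9 kcal/mol less 15.5 kcal/mol makes -0.6 kcal/mol, 0.5 kcal/mol away from the computed -1.1 kcal/mol, inside the class's margin of 1.6 kcal/mol; of the two the class's rule lands nearer. A basis as small as def2-SVP describes oxidised sulfur poorly. With the geometries unchanged, a better level, ωB97M-V/def2-TZVP, gives this step an electronic reaction energy of +20.6 kcal/mol. In free energy that makes +4.6 kcal/mol, which is uphill, not downhill.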